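Student: In `O=[C-:5]/[CH:7]=[CH:6]\[N+:3](=[CH2:1])[CH3:9]>>O=[C:5](/[CH:7]=[CH:6]\[N:3]=[CH2:1])[CH3:9]`, which bonds have to be made and broken?

Tutor: C9-C5 has to be made and C9-N3 has to be broken. The class of this step gathers steps that start from one molecule, drawn from a public data set and recomputed at one level, in each of which, as here, a carbon-carbon bond forms and a carbon-nitrogen bond breaks. Of a structure only the changing bonds, and which of them have an atom in common, decide on membership; 10 non-hydrogen atoms is the largest member's size.

Let us go through the reactant atom by atom. It is a neutral open-chain molecule of seven non-hydrogen atoms that carries two formal charges. N3 holds the positive one and has three carbon neighbours: the methylene carbon C1 through a double bond, the methyl carbon C9 through a single bond, and C6 through a single bond. C6 and C7 each bear one hydrogen and are joined by a double bond, and as drawn N3 and C5 stand cis across it. C5 holds the negative charge; its neighbours are C7 and an oxygen, the oxygen through a double bond. The methyl carbon C9 starts on one end of the four-atom stretch N3, C6, C7, C5 and has to end up on the other end. In the product the new bond C9-C5 makes C5 a neutral ketone carbon bearing oxygen, C7 and the methyl group, and with C9-N3 lost, N3 is a neutral imine nitrogen bearing C1 and C6.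

One level throughout, B3LYP-D3(BJ)/def2-SVP, gas phase, geometries and harmonic frequencies included; in this class one molecule passes through the saddle point; each barrier is taken from the minimum at the reactant end of the path. No vibration is ever at rest; what all of them keep at absolute zero is the zero-point energy, and its change enters the barrier. This step's barrier is 36.8 kcal/mol in electronic energy and 34.6 kcal/mol with zero-point energy: a correction of -2.2 kcal/mol. Among 135 steps of this class the correction runs from -2.8 kcal/mol to -1.0 kcal/mol in four cases of five, with -1.7 kcal/mol as its median; the step told here lies inside that range. An estimate for a further step of the class: its electronic barrier with 1.7 kcal/mol taken off, give or take 1.1 kcal/mol; at least four counted steps in five bear that out. What the median correction gives here, 35.1 kcal/mol, misses the computed 34.6 kcal/mol by 0.5 kcal/mol: inside the margin.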